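In the reaction drawn as `CC(C)/[CH:7]=[S+:6]/[O-:4].C[C:9]#[C:1]c1ccccn1>>CC(C)[C@H:7]1[S:6][O:4][C:9](C)=[C:1]1c1ccccn1`, C7 carries an isopropyl group and one hydrogen and is bonded to S6, which holds the formal positive charge, while O4 on S6 holds the formal negative one. In the other molecule, C1 carries a pyridine ring, joined through the ring carbon next to nitrogen, and C9 carries a methyl group. The step drawn here, read from left to right, is a 1,3-dipolar cycloaddition of a sulfine (a thiocarbonyl oxide) to an alkyne. C7-C1 and O4-C9 are the new bonds, and they close a five-membered ring of C7, S6, O4, C9 and C1. The product is drawn with a double bond between C1 and C9.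

From the structures one would expect the pyridine ring on C1 to spread developing charge and to ease the climb somewhat. The forecaster reasoned that the sulfine would give up only limited stabilisation on reacting. The forecaster argued that an alkyne should be a less reactive partner than an alkene, and it judged that these influences would balance. For the overall change, the forecaster reasoned that two new single bonds would replace a carbon-sulfur pi bond and an alkyne pi bond. The weak sulfur-oxygen single bond of the ring was expected to temper that gain.

As the convention for what follows, the level is ωB97M-V/def2-TZVP//B3LYP-D3(BJ)/def2-SVP in the gas phase and the energies are given in electronic energy, unless something else is named; a barrier is counted from the separated molecules. For this saddle point the calculation gives a barrier of 18.4 kcal/mol in electronic energy above the separated molecules at ωB97M-V/def2-TZVP//B3LYP-D3(BJ)/def2-SVP in the gas phase. The blind forecast of 19.0 kcal/mol for the barrier in electronic energy above the separated molecules at ωB97M-V/def2-TZVP//B3LYP-D3(BJ)/def2-SVP in the gas phase was 0.6 kcal/mol too high, which counts as a hit.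

Zero-point energy is the vibrational energy that a molecule keeps even in its lowest vibrational state. With that term included, the climb comes to a barrier of 19.5 kcal/mol in electronic energy with zero-point energy above the separated molecules at ωB97M-V/def2-TZVP//B3LYP-D3(BJ)/def2-SVP in the gas phase. Enthalpy brings a barrier of 18.9 kcal/mol in enthalpy above the separated molecules at ωB97M-V/def2-TZVP//B3LYP-D3(BJ)/def2-SVP in the gas phase. The next kind of energy yields a barrier of 33.7 kcal/mol in free energy (harmonic, 1 atm) above the separated molecules at ωB97M-V/def2-TZVP//B3LYP-D3(BJ)/def2-SVP in the gas phase. The treatment of low modes leads to a barrier of 34.1 kcal/mol in free energy (low modes after Grimme, 1 atm) above the separated molecules at ωB97M-V/def2-TZVP//B3LYP-D3(BJ)/def2-SVP in the gas phase. A change of standard state gives a barrier of 31.8 kcal/mol in free energy (harmonic, 1 M) above the separated molecules at ωB97M-V/def2-TZVP//B3LYP-D3(BJ)/def2-SVP in the gas phase. Applied to the low-mode treatment, that change gives a barrier of 32.2 kcal/mol in free energy (low modes after Grimme, 1 M) above the separated molecules at ωB97M-V/def2-TZVP//B3LYP-D3(BJ)/def2-SVP in the gas phase.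

Turning to the level of theory, the barrier in electronic energy above the separated molecules in the gas phase, always with the saddle point and the minima on both sides as optimised at B3LYP-D3(BJ)/def2-SVP, comes to 7.6 kcal/mol at B3LYP-D3(BJ)/def2-SVP, 7.9 kcal/mol at B3LYP-D3(BJ)/6-31G(d), 13.3 kcal/mol at M06-2X/6-311+G(d,p), 7.3 kcal/mol at PBE0-D3(BJ)/def2-SVP and 18.4 kcal/mol at ωB97M-V/def2-TZVP. In a first comparison, going from B3LYP-D3(BJ)/def2-SVP to B3LYP-D3(BJ)/6-31G(d)//B3LYP-D3(BJ)/def2-SVP, in electronic energy in the gas phase, moves the barrier, counted from the separated molecules, by 0.3 kcal/mol, which counts as about the same. In a second, going from B3LYP-D3(BJ)/def2-SVP to PBE0-D3(BJ)/def2-SVP//B3LYP-D3(BJ)/def2-SVP, in electronic energy in the gas phase, moves the barrier, counted from the separated molecules, by 0.3 kcal/mol, which counts as about the same. In a third, going from B3LYP-D3(BJ)/def2-SVP to M06-2X/6-311+G(d,p)//B3LYP-D3(BJ)/def2-SVP, in electronic energy in the gas phase, raises the barrier, counted from the separated molecules, by 5.7 kcal/mol.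

The path ends with a reaction energy of -48.6 kcal/mol in electronic energy between the minima at the two ends of the path at ωB97M-V/def2-TZVP//B3LYP-D3(BJ)/def2-SVP in the gas phase. A second figure is a reaction energy of -57.3 kcal/mol in electronic energy between the minima at the two ends of the path at B3LYP-D3(BJ)/def2-SVP in the gas phase. A third figure is a reaction energy of -55.3 kcal/mol in electronic energy between the separate, relaxed molecules of the two sides at ωB97M-V/def2-TZVP//B3LYP-D3(BJ)/def2-SVP in the gas phase. The blind forecast of -33.0 kcal/mol for the reaction energy in electronic energy between the separate, relaxed molecules of the two sides at ωB97M-V/def2-TZVP//B3LYP-D3(BJ)/def2-SVP in the gas phase was 22.3 kcal/mol too high.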